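`COC[N:4]=[N+:1]=[N-:7].c1coc(C[C:2]#[CH:9])n1`

Bonds have to be made at N4, N7, C2 and C9 in `COC[N:4]=[N+:1]=[N-:7].c1coc(C[C:2]#[CH:9])n1>>COC[n:4]1[n:1][n:7][c:2](Cc2ncco2)[cH:9]1`. As drawn, from left to right, this step is a 1,3-dipolar cycloaddition of an azide to an alkyne. On the left stand two molecules. The azide holds a chain of three nitrogens, N4, N1 and N7, drawn with a positive formal charge on N1 and a negative one on N7, and N4 carries the methylene end of a methoxymethyl group. The alkyne has C2 and C9 joined by a triple bond. C9 is the end of the chain and bears a hydrogen, while C2 bears a methylene group that links it to an oxazole, at the ring carbon between the ring oxygen and the ring nitrogen. The right side holds one molecule, a triazole, whose five-membered ring consists of N4, N1, N7, C2 and C9. The new bonds are N4-C9, from the substituted azide nitrogen to the hydrogen-bearing alkyne carbon, and N7-C2, from the unsubstituted azide end to the substituted alkyne carbon. No bond is gone. The ring is drawn without formal charges, and C9-C2 stands in it as a ring bond in place of the triple bond. The two levels differ in how the energy is computed, not in the structures: the geometries are those of B3LYP-D3(BJ)/def2-SVP; the comparison is of electronic energies in the gas phase; each reaction energy is taken between the separate, relaxed molecules of the two sides. At M06-2X/def2-TZVP this step's reaction energy is -73.6 kcal/mol; at ωB97M-V/def2-TZVP it is -76.9 kcal/mol, a shift of -3.3 kcal/mol. For this class (427 counted steps), the shift has its median at -3.5 kcal/mol; -4.5 kcal/mol to -3.1 kcal/mol holds eight of ten; this step, one of those counted, lies inside that span. For a further step in this class, the reaction energy at ωB97M-V/def2-TZVP is estimated as the one at M06-2X/def2-TZVP less 3.5 kcal/mol, give or take 1.0 kcal/mol (how far that span reaches from its median); it is the shift's spread that the margin measures: how near either level comes to the true value is another matter. For this step the rule yields -73.6 kcal/mol less 3.5 kcal/mol, that is -77.1 kcal/mol; the value computed at ωB97M-V/def2-TZVP is -76.9 kcal/mol; the difference, 0.2 kcal/mol, is inside the margin.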